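`O=C[C@@H:5]([O:4][CH:2]=[O:1])[CH2:7]c1ccco1`

Let us start with what stands on the board. C5 carries a hydrogen, the formyl group and O4, the oxygen through which the formate group is attached. Its neighbour C7 is a methylene carbon that bears the furan ring and H7. O4 is bonded to C2, and C2 bears the carbonyl oxygen O1. We write the step as `O=C[C@@H:5]([O:4][CH:2]=[O:1])[CH2:7]c1ccco1>>[OH:1][CH:2]=[O:4].O=C/[CH:5]=[CH:7]/c1ccco1`.

Reading across the arrow, the H7-C7 bond breaks, the H7-O1 bond forms and the C5-O4 bond breaks. C7-C5 rises to a double bond, O4-C2 rises to a double bond, and C2-O1 drops to a single bond. Formic acid leaves, and the aldehyde keeps the furan ring on its new double bond.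

As drawn, from left to right, this step is an ester pyrolysis (syn elimination of an acid from a carboxylic or carbonic ester).

At the saddle point the reacting atoms form a ring of six atoms, and the shape is s-cis: the non-reacting carbonyl group on C5 has its oxygen on the same side of its bond to C5 as the forming double bond C7-C5. We take the saddle point and the minima on both sides from optimisations at B3LYP-D3(BJ)/def2-SVP, and every other level here is a single point on those geometries.

How high does this saddle point stand, and how far does that number differ from level to level? Energies are given in electronic energy at B3LYP-D3(BJ)/def2-SVP in the gas phase and a barrier is counted from the reactant at its lowest located minimum, unless something else is named. The calculation gives a 46.1 kcal/mol barrier at B3LYP-D3(BJ)/def2-SVP in the gas phase, in electronic energy, above the reactant at its lowest located minimum. Two single points come next. The first brings a 51.6 kcal/mol barrier at ωB97X-D/6-311+G(d,p)//B3LYP-D3(BJ)/def2-SVP in the gas phase, in electronic energy, above the reactant at its lowest located minimum. The second brings a 51.5 kcal/mol barrier at ωB97X-D/def2-TZVP//B3LYP-D3(BJ)/def2-SVP in the gas phase, in electronic energy, above the reactant at its lowest located minimum.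

Now the two sides of the arrow as separate molecules. Here the step carries an 8.5 kcal/mol reaction energy at B3LYP-D3(BJ)/def2-SVP in the gas phase, in electronic energy, between the separate, relaxed molecules of the two sides. The first single point brings an 8.0 kcal/mol reaction energy at ωB97X-D/6-311+G(d,p)//B3LYP-D3(BJ)/def2-SVP in the gas phase, in electronic energy, between the separate, relaxed molecules of the two sides. The second brings a 7.5 kcal/mol reaction energy at ωB97X-D/def2-TZVP//B3LYP-D3(BJ)/def2-SVP in the gas phase, in electronic energy, between the separate, relaxed molecules of the two sides.

What separates each barrier from the one at the geometry's own level? With B3LYP-D3(BJ)/def2-SVP as the reference, ωB97X-D/6-311+G(d,p)//B3LYP-D3(BJ)/def2-SVP gives a barrier, counted from the reactant at its lowest located minimum, that is 5.5 kcal/mol higher, in electronic energy in the gas phase. Then the last of the three: with B3LYP-D3(BJ)/def2-SVP as the reference, ωB97X-D/def2-TZVP//B3LYP-D3(BJ)/def2-SVP gives a barrier, counted from the reactant at its lowest located minimum, that is 5.4 kcal/mol higher, in electronic energy in the gas phase.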